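First reaction to `COC(=O)[c:3]1c(=O)o[cH:7][cH:4][cH:6]1.c1cc([CH:5]=[CH2:9])cs1>>COC(=O)[C@:3]12C(=O)O[C@H:7]([CH:4]=[CH:6]1)[C@@H:5](c1ccsc1)[CH2:9]2`: the forecaster reasoned that the lactone carbonyl and the ester group would make the ring electron poor, and that the vinylthiophene would be electron rich.

The step drawn here, read from left to right, is a Diels-Alder reaction of a 2-pyrone with an alkene.

Partner A is `COC(=O)[c:3]1[cH:6][cH:4][cH:7]oc1=O`, which bears C3, C4, C6 and C7, and partner B is `[CH2:9]=[CH:5]c1ccsc1`, which bears C5 and C9.

Reading the drawing: C3 carries the ester group and sits next to the ring carbonyl, C7 is bonded to the ring oxygen, C5 carries the thiophene, and C9 is the terminal methylene carbon. C3-C9 and C7-C5 are the two bonds that form. In the product `COC(=O)[C@@:3]12[CH:6]=[CH:4][C@@H:7](OC1=O)[C@@H:5](c1ccsc1)[CH2:9]2`, C3 and C7 are joined through C9 and C5, and the lactone bridge stays. C3-C6, C4-C7 and C9-C5 each drop to a single bond, and C6-C4 rises to a double bond.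

The forecaster reasoned that nucleophilic C9 would go onto C3, the carbon flanked by two carbonyl-type acceptors, mistaking C3 for the electrophilic end of the diene, when those acceptors make the far end, C7, the electrophilic one. It thought C5 would be able to hold a partial positive charge through the thiophene, and, mistakenly, that C7 would be the less electrophilic end of the ring through donation from the oxygen; C7 is in fact the more electrophilic end. That supposed polarization, it reasoned, should make the step strongly asynchronous. The forecaster expected a short forming bond for C3-C9 and a much longer one for C7-C5. The forecaster reasoned that this pair should react fairly readily, but that bending the ester carbon out of plane would cost something. It judged the transition state central overall, even with one bond expected to be largely formed and the other barely begun.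

Now the calculation, geometry to start with. The optimised saddle point has a C3-C9 distance of 2.17 Å at the transition state. The forecast of 2.15 Å for C3-C9 was 0.02 Å too short, which counts as a hit. The other forming bond comes with a C7-C5 distance of 2.19 Å. The forecast of 2.75 Å for C7-C5 was 0.56 Å too long. For scale, the path ends with a C3-C9 distance of 1.57 Å at the product end of the path and a C7-C5 distance of 1.56 Å.

Next, how far the bonds have come, with one convention to note: the bond orders are of Wiberg's kind, in the IAO basis and the charges are IAO charges, at B3LYP-D3(BJ)/def2-SVP. The saddle point carries a bond order of 0.41 for C3-C9 at the transition state and a bond order of 0.39 for C7-C5. Within the ring of partner A there are a bond order of 1.54 for C6-C4, a bond order of 1.27 for C3-C6 and a bond order of 1.32 for C4-C7. The vinyl unit of partner B has a bond order of 1.40 for C9-C5. C3-C9 has made 43% of its change in bond order, and C7-C5 has made 41% of its change in bond order. The two forming bonds have made 42% of their change in bond order on average.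

On the look of the saddle: the blind forecast that the transition state would be central holds: the saddle point is central. The path has a single stage, and along the path C3-C9 and C7-C5 change together.

On the frontier orbitals, the gap from the HOMO of partner B to the LUMO of partner A at B3LYP-D3(BJ)/def2-SVP, 3.6 eV, is smaller than the gap from the HOMO of partner A to the LUMO of partner B at B3LYP-D3(BJ)/def2-SVP, 5.9 eV.

Energies come last. Energies are given in electronic energy at ωB97M-V/def2-TZVP//B3LYP-D3(BJ)/def2-SVP in the gas phase, unless something else is named, and a barrier is counted from the complex of the two partners. Next the split into the two partners: the 24.2 kcal/mol of electronic energy to distort partner A, the 12.9 kcal/mol of electronic energy to distort partner B and the electronic interaction energy of -22.3 kcal/mol between them add up to the barrier of 14.8 kcal/mol in electronic energy above the separated molecules at B3LYP-D3(BJ)/def2-SVP in the gas phase. Of those two costs, the electronic distortion energy of partner A at B3LYP-D3(BJ)/def2-SVP in the gas phase, 24.2 kcal/mol, is larger than that of partner B, 12.9 kcal/mol. Over the whole step the calculation gives a reaction energy of -21.4 kcal/mol in electronic energy between the minima at the two ends of the path at ωB97M-V/def2-TZVP//B3LYP-D3(BJ)/def2-SVP in the gas phase. For the climb from the complex, the computed value is a barrier of 26.9 kcal/mol in electronic energy above the complex of the two partners at ωB97M-V/def2-TZVP//B3LYP-D3(BJ)/def2-SVP in the gas phase. The blind forecast of 20.0 kcal/mol for the barrier in electronic energy above the complex of the two partners at ωB97M-V/def2-TZVP//B3LYP-D3(BJ)/def2-SVP in the gas phase was 6.9 kcal/mol too low.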